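In `Fc1cccc([CH2:7][OH:5])c1` the carbon C7 carries the hydroxyl oxygen O5 with its hydrogen H5, the hydrogen H7, a second hydrogen, and an aryl ring with a fluorine in the meta position. In `C/[CH:9]=[N:4]/C` the carbon C9 carries a methyl group and one hydrogen and is doubly bonded to N4, which carries a methyl group of its own. The step as drawn is `Fc1cccc([CH2:7][OH:5])c1.C/[CH:9]=[N:4]/C>>Fc1cccc([CH:7]=[O:5])c1.C[CH2:9][NH:4]C`.

As drawn, from left to right, this step is an uncatalysed transfer of two hydrogens from an alcohol to an imine.

Two hydrogens pass between the molecules: H7 goes from carbon to carbon, from C7 to C9, and H5 goes from oxygen to nitrogen, from O5 to N4. H7-C9 and H5-N4 form; H7-C7 and O5-H5 break. The two atoms that give up a hydrogen, C7 and O5, are bonded to each other, and the two atoms that take one up, C9 and N4, are bonded to each other as well. C7-O5 rises to a double bond, which makes `[O:5]=[CH:7]c1cccc(F)c1` an aldehyde with the aryl ring intact. C9-N4 drops to a single bond, which makes `C[CH2:9][NH:4]C` a secondary amine, with the former H5 on N4 and the former H7 on C9. The drawing leaves the course of these changes open.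

From here the account needs energies and bond orders. Barriers are counted from the complex of the two partners; unless something else is named they are given in electronic energy, in the gas phase, at B3LYP-D3(BJ)/def2-SVP. By bond order is meant the Wiberg bond order in the IAO basis, by charge the IAO charge.

Along the path the atoms to look at are H7, drawn on C7, and H5, drawn on O5. 7% into the stretch of the path in which the bonds change, the electronic energy at B3LYP-D3(BJ)/def2-SVP in the gas phase stands at 14.7 kcal/mol above the complex of the two partners; H7-C9 is 1.92 Å long (bond order 0.05), H5-N4 is 1.58 Å long (0.17), H7-C7 is 1.11 Å long (0.88), O5-H5 is 1.00 Å long (0.70).

Where does the transition state lie? The transition state comes at 45% of the stretch of the path in which the bonds change. Judged by how far the bond changes have come at the transition state, 49% on average (under 40% early, over 60% late), the transition state is central; the per cent of the stretch says where it lies on the way, which is another measure. The calculation finds a barrier of 30.3 kcal/mol in electronic energy above the complex of the two partners at B3LYP-D3(BJ)/def2-SVP in the gas phase for this saddle point. Beside it stands a barrier of 37.1 kcal/mol in electronic energy above the complex of the two partners at ωB97M-V/def2-TZVP//B3LYP-D3(BJ)/def2-SVP in the gas phase.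

How do the bonds around H5 stand against those around H7 at the saddle point? At the transition state, O5-H5 is further along than H7-C7, and at the transition state, H7-C9 is less advanced than H5-N4. And within each of the two pairs? O5-H5 and H5-N4 are about equally far along at the transition state, and H7-C7 and H7-C9 are about equally far along at the transition state.

The next bonds to look at are H7-C9 and H5-N4, the two that form. 48% into the stretch of the path in which the bonds change, the electronic energy at B3LYP-D3(BJ)/def2-SVP in the gas phase stands at 30.0 kcal/mol above the complex of the two partners; H7-C9 is 1.53 Å long (bond order 0.34), H5-N4 is 1.11 Å long (0.65), H7-C7 is 1.29 Å long (0.57), O5-H5 is 1.43 Å long (0.24).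

At 48% of that stretch the path is not yet at its end: the energy there lies 30.3 kcal/mol above the minimum at the product end of the path. For the step as drawn, the calculation gives a reaction energy in electronic energy between the minima at the two ends of the path at B3LYP-D3(BJ)/def2-SVP in the gas phase that comes to -0.3 kcal/mol.

The path runs in one stage. Within it, do the bonds change together or one after the other? Along the path H7-C7 lags behind O5-H5, and along the path H7-C9 lags behind H5-N4. And where along the stretch does each of these bonds reach the midpoint of its change? O5-H5 reaches half of its change at 38% of the stretch of the path in which the bonds change, and H5-N4 reaches half of its change at 38% of that stretch. H7-C7 reaches half of its change at 53% of that stretch, and H7-C9 reaches half of its change at 55% of that stretch.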